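`N#Cc1cccc(/[C:3](=[CH:4]/[CH:7]=[CH2:1])[CH:2]=[CH2:5])c1>>N#Cc1cccc([C:3]2=[CH:2][CH2:5][CH2:1][CH:7]=[CH:4]2)c1`

`CO[Si](OC)(OC)/[C:3](=[CH:4]/[CH:7]=[CH2:1])[CH:2]=[CH2:5]>>CO[Si](OC)(OC)[C:3]1=[CH:2][CH2:5][CH2:1][CH:7]=[CH:4]1`

The two reactions drawn here belong to one class: read from left to right, each is a 6 pi electrocyclic ring closure.

What stays the same in the 3-cyanophenyl member and the trimethoxysilyl member is the carbon chain that reacts. Each molecule is an open conjugated triene with a chain of six carbons, running C5, C2, C3, C4, C7, C1, and a methylene at each end. As drawn, the double bonds lie between C5 and C2, between C3 and C4, and between C7 and C1. The two chain ends join: C1-C5 forms, and a ring closes. No bond breaks outright. C1-C7, C4-C3 and C2-C5 each drop to a single bond, while C7-C4 and C3-C2 each rise to a double bond. The one thing changed is the group on C3. In the 3-cyanophenyl member it is a benzene ring with a cyano group meta to the chain; in the trimethoxysilyl member it is a silicon atom carrying three methoxy groups. C3 takes part in no new bond, and C2 stands between it and C5. The products are cyclohexadienes, six-membered carbon rings with two conjugated double bonds. In each, the group stays on C3, and C5 and C1 are the ring methylenes.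

Two barriers that lie 1.0 kcal/mol or less apart count as too close to call; both media use one set of geometries, optimised in the gas phase; the barriers are given in electronic energy, all of them at B3LYP-D3(BJ)/def2-SVP; the zero of both barriers is the reactant at its lowest located minimum.

The 3-cyanophenyl member comes to a barrier of 26.6 kcal/mol in the gas phase, the trimethoxysilyl member to one of 27.9 kcal/mol, a gap of 1.3 kcal/mol with the 3-cyanophenyl member as the lower.

In a conductor-like polarizable continuum model of toluene the barrier is 26.6 kcal/mol for the 3-cyanophenyl member and 27.7 kcal/mol for the trimethoxysilyl member; the gap is 1.1 kcal/mol, and the lower barrier is the 3-cyanophenyl member's.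

Set against the gas phase, the conductor-like model of toluene moves the 3-cyanophenyl member's barrier by 0.0 kcal/mol and the trimethoxysilyl member's by -0.2 kcal/mol; with its sign, as the trimethoxysilyl member's barrier less the 3-cyanophenyl member's, the gap reads +1.3 kcal/mol and then +1.1 kcal/mol: a move of 0.2 kcal/mol.

Over 114 counted pairs, made of 94 reactions of this class, a barrier's move has a median size of 0.1 kcal/mol, a gap's move one of 0.1 kcal/mol, and eight of ten gaps move by no more than 0.3 kcal/mol; among the 77 pairs with a called gap in the gas phase the order is the same in the conductor-like model of toluene for 73, the other way round for none and too close to call for 4; this pair is one of those counted.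

Where a further pair of the class comes in, carry the gap over from the gas phase to the conductor-like model of toluene unchanged and allow 0.3 kcal/mol, which covers eight cases of ten; a single barrier moves no further here than a gap: 0.1 kcal/mol in the median against 0.1 kcal/mol; how true the continuum model is lies outside these numbers.

For this pair the gap's move is 0.2 kcal/mol: within the 0.3 kcal/mol that covers eight cases of ten; the 3-cyanophenyl member has the lower barrier in the gas phase and in the conductor-like model of toluene alike: the order holds.

How often such an estimate holds was counted on some computed cases of the class; for further cases it may hold less often.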